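`COC(=O)[C:2]1=[CH:5][C@H:8]2[C@@H](Br)[C@@H](C)[C@@H:1]1[O:6][C:9]2=O`

A methyl ester group sits on C2, a carbon bearing bromine stands next to C8 and a carbon bearing a methyl group stands next to C1, in the step drawn as `COC(=O)[C:2]1=[CH:5][C@H:8]2[C@@H](Br)[C@@H](C)[C@@H:1]1[O:6][C:9]2=O>>COC(=O)[C:2]1=[CH:1][C@H](C)[C@H](Br)[CH:8]=[CH:5]1.O=[C:9]=[O:6]`. As drawn, from left to right, this step is a retro-Diels-Alder loss of carbon dioxide from the bicyclic adduct of a 2-pyrone and an alkene. The reactant `COC(=O)[C:2]1=[CH:5][C@@H:8]2[C:9](=O)[O:6][C@H:1]1[C@H](C)[C@@H]2Br` has a six-membered carbocycle with one carbon-carbon double bond, C5-C2, and a lactone bridge across it. In that bridge O6 is the ring oxygen and C9 the carbonyl carbon, with a further oxygen doubly bonded to C9. C1 and C8 are the bridgeheads, and each holds one hydrogen. C1 is joined to C2 and C8 to C5, so both carbons that give up a bridge bond flank the double bond. The product side holds two molecules: the cyclohexadiene `COC(=O)[C:2]1=[CH:1][C@H](C)[C@H](Br)[CH:8]=[CH:5]1` and carbon dioxide `O=[C:9]=[O:6]`, whose carbon is C9 and one of whose oxygens is O6. C8-C9 breaks, a carbon-carbon bond, and C1-O6 breaks, a carbon-oxygen bond. No bond on the product side joins two atoms that were unbonded on the reactant side. C8-C5 rises to a double bond and C2-C1 rises to a double bond, both inside the carbocycle. O6-C9 rises to a double bond in the carbon dioxide. C5-C2 drops to a single bond, and it links the two double bonds of the diene, with the ester group on C2. In this class one molecule becomes two; geometries, harmonic frequencies and energies are all computed at B3LYP-D3(BJ)/def2-SVP in the gas phase; for both reaction energies the reactant side's energy is taken off the product side's: a difference between the separate, relaxed molecules of the two sides. In electronic energy the reaction energy is -6.4 kcal/mol, with zero-point energy -10.2 kcal/mol: this step's correction comes to -3.8 kcal/mol. Zero-point energy is what vibrations hold even at absolute zero; two molecules made from one have fewer vibrations together than the one had. Whatever the class, over 8,144 computed steps in which one molecule becomes two, the largest with 24 non-hydrogen atoms, the median of the corrections is -3.8 kcal/mol and four in five fall between -5.0 kcal/mol and -2.4 kcal/mol; so a step of no known class is estimated by its electronic reaction energy less 3.8 kcal/mol, with 1.4 kcal/mol as the margin. In this class by itself 384 steps are counted: a median correction of -3.6 kcal/mol, with four in five from -3.8 kcal/mol to -3.1 kcal/mol; the step told here stands at the lower end of that range. The class's rule gives a further step's reaction energy with zero-point energy as its electronic reaction energy less 3.6 kcal/mol, give or take 0.5 kcal/mol, that range's farthest reach from its median; the two margins come from how far the corrections scatter; the error of the level itself is in neither. For this step the coarser estimate, -10.2 kcal/mol, meets the computed value to the tenth. The class's rule yields -6.4 kcal/mol less 3.6 kcal/mol, that is -10.0 kcal/mol, and leaves 0.2 kcal/mol to the computed -10.2 kcal/mol: inside the class's margin of 0.5 kcal/mol; of the two the rule by the count of molecules lands nearer.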